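How high is the barrier for this step, `S1/C(=C\c2[c:4]c(c(cc2)[N+](=O)[O-])OC[CH:1]=[CH2:5])C(C(C(OCC)=O)=C1Nc1ccccc1)=O>>O1c2c(ccc([c:4]2[C@H:1]([CH2:5])C1)/C=C1\SC(=C(C(=O)OCC)C1=O)Nc1ccccc1)[N+](=O)[O-]`, and how long is the forming bond at its transition state?

Let's begin with the drawn structures. In the reactant, the ring carbon C4 carries the radical and has no hydrogen. One ring neighbour of C4 bears the ether oxygen of the allyl chain, and the other bears the exocyclic double bond to the sulfur ring. The nitro group stands on the ring carbon next to the one with the ether oxygen. C1 is the inner alkene carbon, joined to the terminal methylene C5 and to the methylene on the ether oxygen. C1-C4 forms, and C5-C1 turns into a single bond. The product has its radical on C5.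

The reaction is a five-membered ring closure by an aryl radical onto an allyl group.

Now think ahead from the structures. The forecaster reasoned that an aryl sigma radical with high s character should add readily to an alkene. It reasoned that the main costs would be closing the ring and twisting the allyl chain toward C4. The forecaster concluded that the barrier should be low. The forecaster argued that trading a pi bond for a stronger sigma bond should release much energy. It inferred that this should mean an early transition state with a long forming bond.

Now the transition state itself. The computed structure has C1-C4 of length 2.30 Å at the saddle point. The guess of 2.32 Å for C1-C4 is 0.02 Å longer than the calculated value. The product carries C1-C4 at 1.52 Å at the path's product end. Three pictures describe the alkene bond: C5-C1 at 1.32 Å at the reactant end, C5-C1 at 1.35 Å in the transition structure and C5-C1 at 1.49 Å at the path's end.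

That brings us to the energies. Behind both geometries and energies stands a neural network potential named OrbMol v2. Energies are gas-phase electronic energy, measured from the starting minimum. The step needs a barrier of 6.2 kcal/mol. The blind guess of 5.0 kcal/mol for the barrier lies 1.2 kcal/mol under the calculated value. For the step as a whole, the calculation yields a -29.7 kcal/mol reaction energy, from the first minimum to the last. The path was followed from a single initial conformer. The potential was fitted to ωB97M-V/def2-TZVPD.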